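Read from `CC(=O)[N-:9]/[N+:5](C)=[N:4]/C.C1CC1[CH:2]=[CH2:7]>>CC(=O)[N:9]1[N:5](C)[N:4](C)[CH2:7][C@@H:2]1C1CC1`, two bonds have to be made, N4-C7 and N9-C2, while N4-N5 drops to a single bond and C7-C2 drops to a single bond. The step drawn here, read from left to right, is a 1,3-dipolar cycloaddition of an azimine to an alkene. The azimine is an open chain of three nitrogen atoms. N9 stands at one end and carries the acetyl group and the formal negative charge. N5 stands in the middle; it carries a methyl group and the formal positive charge, and it is joined to N9 by a single bond and to N4 by a double bond. N4 stands at the other end and carries another methyl group. The alkene is vinylcyclopropane. C2 is its inner carbon, which holds one hydrogen and the cyclopropyl group, and C7 is its terminal methylene carbon, with two hydrogens and no substituent. The ends of the nitrogen chain join the two alkene carbons in one particular sense: N4, the end with the methyl group, bonds to C7, and N9, the end with the acetyl group, bonds to C2. The cyclopropyl ring takes no part, as none of its bonds stands among those that change. The transition state of this step has the endo shape. The product holds a new five-membered ring through N9, N5, N4, C7 and C2, carries no formal charge, and has a stereocentre at C2, which bears the cyclopropyl group and one hydrogen. On geometries from B3LYP-D3(BJ)/def2-SVP throughout: electronic energies in the gas phase, with barriers from the separated molecules. At B3LYP-D3(BJ)/def2-SVP this step's barrier is 5.4 kcal/mol, at B3LYP-D3(BJ)/def2-TZVP 11.1 kcal/mol: a move by +5.7 kcal/mol. That move has a median of +6.4 kcal/mol in its class (162 steps computed alike) and runs from +4.5 kcal/mol to +7.8 kcal/mol in eight of ten: this step lies inside that span. Add the class's median to a barrier at B3LYP-D3(BJ)/def2-SVP: in eight of ten or more of these steps the sum lay within 1.9 kcal/mol of the barrier at B3LYP-D3(BJ)/def2-TZVP; on a next step of the class allow for as much. For this step the sum is 11.8 kcal/mol and the barrier at B3LYP-D3(BJ)/def2-TZVP 11.1 kcal/mol: 0.7 kcal/mol apart, within the allowance; without the median added the miss is 5.7 kcal/mol; this step is one of the 162 steps counted.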